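Let us start with what stands on the board. In `CN(C)c1c[c:3]([O:2][CH2:11][CH:10]=[CH2:1])[cH:4][cH:8][cH:9]1` an oxygen, O2, links ring carbon C3 to an allyl chain, C11 then C10 then the terminal methylene C1. C4 is the ring carbon next to C3 and bears a hydrogen. A dimethylamino group sits on the ring one carbon away from C3 on the other side, across the ring from C4. In `CN(C)C1=C[C:3](=[O:2])[C@H:4]([CH2:1][CH:10]=[CH2:11])[CH:8]=[CH:9]1` the allyl chain hangs on C4 through C1. So C4-C1 forms and O2-C11 breaks. C3-O2 rises to a double bond, and so does C11-C10, while C10-C1 drops to a single bond. Six atoms, O2, C3, C4, C1, C10 and C11, make the ring at the transition state, a chair.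

What would one expect from the drawing alone? The forecaster reasoned that the ring gives up its sextet in this step. It thought that the amino group could push electron density toward the carbonyl oxygen being made, and that this should ease the loosening of the carbon-oxygen bond. The barrier was therefore expected to lie somewhat under that of the parent ether without the amino group. The forecaster argued that the same conjugation should steady the dienone, so that the product should sit slightly above the ether.

Now we need a convention: unless something else is named, an energy here is an electronic energy at ωB97M-V/def2-TZVP on geometries from B3LYP-D3(BJ)/def2-SVP in the gas phase, and a barrier is counted from the reactant at its lowest located minimum. For the climb we write down a barrier of 38.7 kcal/mol in electronic energy above the reactant at its lowest located minimum at ωB97M-V/def2-TZVP//B3LYP-D3(BJ)/def2-SVP in the gas phase. The blind forecast of 30.0 kcal/mol for the barrier in electronic energy above the reactant at its lowest located minimum at ωB97M-V/def2-TZVP//B3LYP-D3(BJ)/def2-SVP in the gas phase came out 8.7 kcal/mol too low. On the energy of the dienone against the ether, the blind forecast of 4.0 kcal/mol for the reaction energy in electronic energy between the separate, relaxed molecules of the two sides at ωB97M-V/def2-TZVP//B3LYP-D3(BJ)/def2-SVP in the gas phase came out 0.8 kcal/mol too high, which counts as a hit.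

That was one way of quoting the same saddle point, and we walk through the others. With the vibrational ground level included we get a barrier of 37.4 kcal/mol in electronic energy with zero-point energy above the reactant at its lowest located minimum at ωB97M-V/def2-TZVP//B3LYP-D3(BJ)/def2-SVP in the gas phase. The enthalpy of activation is the heat content of the saddle point minus that of the reactant, thermal terms included. Here it is a barrier of 37.0 kcal/mol in enthalpy above the reactant at its lowest located minimum at ωB97M-V/def2-TZVP//B3LYP-D3(BJ)/def2-SVP in the gas phase. Next on the board comes a barrier of 38.4 kcal/mol in free energy (harmonic, 1 M) above the reactant at its lowest located minimum at ωB97M-V/def2-TZVP//B3LYP-D3(BJ)/def2-SVP in the gas phase. Treating the soft vibrations differently leaves a barrier of 38.0 kcal/mol in free energy (low modes after Grimme, 1 M) above the reactant at its lowest located minimum at ωB97M-V/def2-TZVP//B3LYP-D3(BJ)/def2-SVP in the gas phase.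

Then the level, geometries kept: on the geometries optimised at B3LYP-D3(BJ)/def2-SVP, the saddle point's and those of the minima on both sides, the barrier in electronic energy above the reactant at its lowest located minimum in the gas phase comes to 33.0 kcal/mol at B3LYP-D3(BJ)/def2-SVP, 30.8 kcal/mol at B3LYP-D3(BJ)/def2-TZVP, 40.0 kcal/mol at M06-2X/6-31G(d), 38.8 kcal/mol at ωB97X-D/def2-TZVP and 38.7 kcal/mol at ωB97M-V/def2-TZVP. Against the geometry's own level, set against B3LYP-D3(BJ)/def2-SVP, M06-2X/6-31G(d)//B3LYP-D3(BJ)/def2-SVP raises the barrier, counted from the reactant at its lowest located minimum, by 7.0 kcal/mol, both in electronic energy in the gas phase. Finally the surroundings: going from the gas phase to the SMD (solvation model based on density) continuum model of acetonitrile at B3LYP-D3(BJ)/def2-SVP, in electronic energy, lowers the barrier, counted from the reactant at its lowest located minimum, by 1.1 kcal/mol, and going from the gas phase to the SMD (solvation model based on density) continuum model of toluene at B3LYP-D3(BJ)/def2-SVP, in electronic energy, moves the barrier, counted from the reactant at its lowest located minimum, by 0.7 kcal/mol, which counts as about the same.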